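How far along its path does the saddle point lie in this step, `COC(=O)[C:8](/[CH:6]=[N:9]/c1ccc(OC)cc1)=[N+:7]=[N-:2]>>COC(=O)[c:8]1[cH:6][n:9](-c2ccc(OC)cc2)[n:2][n:7]1`, and does that go with the rest of its class?

One new bond has to be made, N9-N2, and it joins the imine nitrogen to the terminal nitrogen of the diazo group. The list of bonds that break outright is empty, because every other link of the chain is already there in the reactant. The changes of order are these: N9-C6 and C8-N7 each drop to a single bond, and C6-C8 gains double-bond character. Let us give the step its name from the two structures, the reactant `COC(=O)C(/C=N/c1ccc(OC)cc1)=[N+]=[N-]` and the product `COC(=O)c1cn(-c2ccc(OC)cc2)nn1`. As drawn, from left to right, this step is a ring closure of an alpha-diazoimine to a 1,2,3-triazole.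

Now take your time with the reactant and walk along its chain. The chain runs N2, N7, C8, C6, N9, and the two ends of that chain are the atoms that meet. N2 is the terminal nitrogen of the diazo group and carries the formal negative charge as drawn. N7 is the inner diazo nitrogen and carries the formal positive charge. N7 and N2 are drawn with a double bond between them on both sides of the arrow, so the drawing alone records no change there. C8 is the diazo carbon, and it bears the methyl ester group. C6 is the imine carbon, and it bears a single hydrogen. N9 is the imine nitrogen, and it bears the para-methoxyphenyl group.

Next look at the product, which has no formal charges anywhere. It holds a five-membered ring of two carbons and three nitrogens. The three nitrogens stand in a row, and the two carbons stand side by side. Each group stays where it was: the methyl ester group is still on C8, the hydrogen is still on C6, and the para-methoxyphenyl group is still on N9, which now also has N2 as a neighbour. N2 and N7 carry no group at all. Both sides of the arrow have the same atoms, so this is one molecule rearranging into another, with nothing gained or lost.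

How far a bond has come means the share that it has made of its change in Wiberg bond order between the path's two ends; energies are electronic, at B3LYP-D3(BJ)/def2-SVP, in the gas phase, counted from the minimum at the reactant end of the path. 6.8 kcal/mol is the barrier, -14.5 kcal/mol the reaction energy. The saddle point in numbers: N9-N2 2.25 Å (bond order 0.31). The forming bond has come 23% of its way at the saddle point; the 54 steps of its class computed alike show a median of 20%, eight of ten between 16% and 23%: this step lies at the upper edge of that span. These steps split at their median reaction energy, -22.4 kcal/mol: the more downhill half has its saddle points at a median of 19%, the other half at 21%: in this class the bonds have come less far at the saddle points of the more downhill steps; this step is of the less downhill half. Three classes computed alike, in the order of their median reaction energies, each with that median and with the median of how far the bonds have come at its saddle points: 120 steps of the kind an epoxidation of an alkene by a peracid (the Prilezhaev reaction): -52.6 kcal/mol, 28%; this step's own class, 54 steps: -22.4 kcal/mol, 20%; 67 steps of the kind a [1,7]-sigmatropic hydrogen shift: -3.7 kcal/mol, 49%.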